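On seeing the structures, the forecaster thought of a fragmentation through a closed loop of atoms, and we start from there. Let us put the reaction on the board: `[NH2:3][CH2:6][CH2:1][CH:8]=[CH2:7]>>[NH:3]=[CH2:6].[CH3:7][CH:8]=[CH2:1]`. The reactant `[NH2:3][CH2:6][CH2:1][CH:8]=[CH2:7]` carries an amine group at one end of a chain of four carbons and a terminal alkene at the other end. The products are `C=N` and `C=CC`.

What can we read from the drawing alone? H3 leaves nitrogen, and the N3-H3 bond breaks. The C7-H3 bond forms at the terminal alkene carbon. The C6-C1 bond breaks, and that is what cuts the chain into two pieces. C6-N3 rises to a double bond, C8-C1 rises to a double bond, and C7-C8 drops to a single bond. The reacting atoms N3, C6, C1, C8, C7 and H3 form a ring of six atoms at the transition state.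

Now the reasoning from the structures only. The forecaster pictured all of these changes happening in one motion around the ring, with no charge expected to build up anywhere. The forecaster mistakenly reasoned that nothing in these plain groups would stabilise a developing charge, when in fact the nitrogen lone pair can stabilise a positive charge at C6, and from that premise it concluded that the barrier should come from the cost of stretching a carbon-carbon single bond while the hydrogen is only partly handed over. The forecaster argued that the bond from nitrogen to hydrogen and the new double bond to nitrogen should make the step easier than the same step in an all-carbon chain, and it reasoned that the barrier should therefore lie beneath the one it had in mind for that chain. For the geometry, the forecaster expected the hydrogen to sit roughly midway between N3 and C7. The stretched bond to nitrogen was expected to stay somewhat shorter than the forming bond to carbon. The forecaster judged that the hydrogen transfer would be near its midpoint, so it guessed a central transition state.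

We turn to the calculation, and we begin with the hydrogen in flight. At the start of its journey the optimised structure has N3-H3 measuring 1.02 Å at the reactant end of the path. At the saddle point we find N3-H3 measuring 1.28 Å at the transition state. On this distance, the forecast of 1.30 Å for N3-H3 is 0.02 Å longer than the calculated value and counts as a hit. On the carbon side of the hydrogen we have C7-H3 measuring 1.41 Å. The forecast of 1.42 Å for C7-H3 is 0.01 Å longer than the calculated value and counts as a hit. The bond that cuts the chain appears as C6-C1 measuring 1.55 Å at the reactant end of the path and then as C6-C1 measuring 2.29 Å at the transition state. The saddle point carries a single imaginary frequency of 1410i cm-1, and of the stretching of the three forming and breaking bonds in the imaginary mode, C7-H3 makes up 52%.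

Next we ask how much bonding is left in each of these contacts. A word on the bookkeeping: the bond orders are of Wiberg's kind, in the IAO basis and the charges are IAO charges, at B3LYP-D3(BJ)/def2-SVP. For the three bonds that form or break, C7-H3 has covered 45% of the way to its product bond order at the transition state, N3-H3 has covered 49% of the way to its product bond order, and C6-C1 has covered 64% of the way to its product bond order. Across the set, on average the three forming and breaking bonds stand at 53% of their change in bond order. As to where the saddle point stands on the path, the blind forecast that the transition state would be central holds: the transition state is central.

Only the height remains. Our convention for the energies: barriers are counted from the minimum at the reactant end of the path; unless something else is named they are given in electronic energy, in the gas phase, at ωB97M-V/def2-TZVP//B3LYP-D3(BJ)/def2-SVP. The fragmentation itself shows a reaction energy in electronic energy between the minima at the two ends of the path at ωB97M-V/def2-TZVP//B3LYP-D3(BJ)/def2-SVP in the gas phase that comes to 19.7 kcal/mol. For the climb to the saddle point the computation returns a 53.9 kcal/mol barrier in electronic energy above the minimum at the reactant end of the path at ωB97M-V/def2-TZVP//B3LYP-D3(BJ)/def2-SVP in the gas phase. Set against that number, the blind forecast of 47.0 kcal/mol for the barrier in electronic energy above the minimum at the reactant end of the path at ωB97M-V/def2-TZVP//B3LYP-D3(BJ)/def2-SVP in the gas phase lies 6.9 kcal/mol under the calculated value.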